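Student: Can you walk me through this reaction, `CC/[CH:2]=[N+:6](/C)[CH2-:7].C/[CH:9]=[CH:8]\CC#N>>CC[C@@H:2]1[N:6](C)[CH2:7][C@@H:9](C)[C@H:8]1CC#N`, from the two molecules to the ring?

Tutor: Gladly, and we start with what the drawing itself tells us. Take one partner, `[CH2-:7]/[N+:6](C)=[CH:2]\CC`. Its three reacting atoms form a chain: C2, N6 and C7. C2 carries an ethyl group and one hydrogen, and a double bond joins it to N6. N6 carries a methyl group and the formal positive charge. C7 is a methylene end, and the formal negative charge sits there. Now take the other partner, `C/[CH:9]=[CH:8]\CC#N`. Its double bond joins C8 and C9. C9 carries a methyl group and C8 carries a cyanomethyl group. The cyano group is drawn alike on both sides of the arrow.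

As drawn, from left to right, this step is a 1,3-dipolar cycloaddition of an azomethine ylide to an alkene.

Compare the two sides of the arrow and you can name what must change. C2-C8 forms and C7-C9 forms: these are the two new bonds, one at each end of the chain. C2-N6 drops to a single bond, and C8-C9 drops to a single bond. The product holds a five-membered ring with a nitrogen in it. Walking round that ring from N6, we meet C2 with its ethyl group, C8 with its cyanomethyl group, C9 with its methyl group, then C7, and so back to N6. The formal charges are gone in the product, and N6 keeps its methyl group.

A word on the numbers we shall meet. Energies are given in electronic energy at B3LYP-D3(BJ)/def2-SVP in the gas phase and a barrier is counted from the complex of the two partners, unless something else is named. The charges are IAO charges and the bond orders are of Wiberg's kind, in the IAO basis.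

Some things stay open from the drawing alone, and the path will answer them: where the transition state lies, how high it stands, and how far the bond changes have come there. Start from the reactant end and keep your eye on the two pairs of atoms that must join, C2 with C8 and C7 with C9. 1% of the way along the stretch of the path in which the bonds change, the electronic energy at B3LYP-D3(BJ)/def2-SVP in the gas phase lies 2.0 kcal/mol above the complex of the two partners; C2-C8 measures 2.83 Å (bond order 0.07), C7-C9 measures 2.88 Å (0.08).

Where does the transition state lie? The transition state comes at 35% of the stretch of the path in which the bonds change. How high does it stand? The calculation gives a barrier that comes to 5.0 kcal/mol above the complex of the two partners, in electronic energy at B3LYP-D3(BJ)/def2-SVP in the gas phase. Beside that stands a barrier that comes to 6.5 kcal/mol above the complex of the two partners, in electronic energy at ωB97M-V/def2-TZVP//B3LYP-D3(BJ)/def2-SVP in the gas phase. How far have the bond changes come there? Judged by how far the bond changes have come at the transition state, 25% on average (under 40% early, over 60% late), the transition state is early; the per cent of the stretch says where it lies on the way, which is another measure. For the whole step, the path runs in one stage.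

Now go on toward the ring, and look again at C2-C8 and C7-C9, the two bonds that close it. 99% of the way along the stretch of the path in which the bonds change, the electronic energy at B3LYP-D3(BJ)/def2-SVP in the gas phase lies 44.9 kcal/mol below the complex of the two partners; C2-C8 measures 1.69 Å (bond order 0.92), C7-C9 measures 1.61 Å (0.95). From the point at 99% of that stretch the energy has 14.2 kcal/mol yet to fall to the minimum at the product end of the path. The step has a reaction energy of -59.1 kcal/mol between the minima at the two ends of the path, in electronic energy at B3LYP-D3(BJ)/def2-SVP in the gas phase.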